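Before any energy, what do the structures themselves say? The step as drawn is `CC/[CH:4]=[N+:3](/C)[O-:7].CN(C)C(=O)[C:1]#[N:6]>>CC[C@@H:4]1[N:3](C)[O:7][C:1](C(=O)N(C)C)=[N:6]1`. In one molecule, C4 carries an ethyl group and one hydrogen and is double-bonded to N3. N3 carries a methyl group and O7, with a positive formal charge on N3 and a negative formal charge on O7. In the other molecule, C1 carries the dimethylamide group and is triply bonded to N6. Which bonds have to form? C4-N6 and O7-C1 are the two new bonds, and the product holds a five-membered ring of C4, N3, O7, C1 and N6. In that ring C4-N3 drops to a single bond, and N6-C1 is drawn double. As drawn, from left to right, this step is a 1,3-dipolar cycloaddition of a nitrone to a cyano group.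

How high is the saddle point between these two sides, and how much of any answer belongs to the level chosen? That has to be settled before a barrier is quoted. The saddle point and the minima on both sides were optimised at B3LYP-D3(BJ)/def2-SVP, and every other level here is a single point on those structures. Here the level is B3LYP-D3(BJ)/def2-SVP in the gas phase, energies are told in electronic energy and a barrier is measured from the separated molecules, save where something else is named.

What is the dispersion term worth on this saddle point? At B3LYP-D3(BJ)/def2-SVP, in electronic energy, the D3(BJ) dispersion term lowers the barrier, counted from the separated molecules, by 7.0 kcal/mol. What do the other levels do? Take first the pair that shares one functional and differs in basis set. Set against B3LYP-D3(BJ)/def2-SVP, M06-2X/6-311+G(d,p)//B3LYP-D3(BJ)/def2-SVP raises the barrier, counted from the separated molecules, by 3.2 kcal/mol; both barriers are in electronic energy in the gas phase. Set against B3LYP-D3(BJ)/def2-SVP, M06-2X/def2-TZVP//B3LYP-D3(BJ)/def2-SVP raises the barrier, counted from the separated molecules, by 4.7 kcal/mol; both barriers are in electronic energy in the gas phase. Now the level that keeps the basis set of the geometry's own level. Set against B3LYP-D3(BJ)/def2-SVP, PBE0-D3(BJ)/def2-SVP//B3LYP-D3(BJ)/def2-SVP lowers the barrier, counted from the separated molecules, by 2.1 kcal/mol; both barriers are in electronic energy in the gas phase. One single point remains. Set against B3LYP-D3(BJ)/def2-SVP, ωB97M-V/def2-TZVP//B3LYP-D3(BJ)/def2-SVP raises the barrier, counted from the separated molecules, by 2.9 kcal/mol; both barriers are in electronic energy in the gas phase.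

With the shifts told, what are the barriers themselves? One set of structures, the saddle point and the minima on both sides as optimised at B3LYP-D3(BJ)/def2-SVP, gives a barrier in electronic energy above the separated molecules in the gas phase of 6.8 kcal/mol at B3LYP-D3(BJ)/def2-SVP, 13.8 kcal/mol at B3LYP/def2-SVP, 10.0 kcal/mol at M06-2X/6-311+G(d,p), 11.5 kcal/mol at M06-2X/def2-TZVP, 4.7 kcal/mol at PBE0-D3(BJ)/def2-SVP and 9.7 kcal/mol at ωB97M-V/def2-TZVP.

What about the energy between the two ends of the step? The geometry's own level assigns a reaction energy of -26.2 kcal/mol at B3LYP-D3(BJ)/def2-SVP in the gas phase, in electronic energy, between the separate, relaxed molecules of the two sides. With the dispersion term set aside, the calculation has a reaction energy of -19.4 kcal/mol at B3LYP/def2-SVP//B3LYP-D3(BJ)/def2-SVP in the gas phase, in electronic energy, between the separate, relaxed molecules of the two sides. The pair with one functional and two basis sets yields a reaction energy of -26.5 kcal/mol at M06-2X/6-311+G(d,p)//B3LYP-D3(BJ)/def2-SVP in the gas phase, in electronic energy, between the separate, relaxed molecules of the two sides and a reaction energy of -25.4 kcal/mol at M06-2X/def2-TZVP//B3LYP-D3(BJ)/def2-SVP in the gas phase, in electronic energy, between the separate, relaxed molecules of the two sides. The last two single points bring a reaction energy of -33.6 kcal/mol at PBE0-D3(BJ)/def2-SVP//B3LYP-D3(BJ)/def2-SVP in the gas phase, in electronic energy, between the separate, relaxed molecules of the two sides and a reaction energy of -27.5 kcal/mol at ωB97M-V/def2-TZVP//B3LYP-D3(BJ)/def2-SVP in the gas phase, in electronic energy, between the separate, relaxed molecules of the two sides.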